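What could the forecaster see? It could see the structures, the bonds that change, the level, the medium and what was asked. It could see no number from the calculation. I begin from the same drawing: `O=S1(=O)C[CH:7][c:9]2c1c(cc(c2)Cl)C(c1ccccc1)=O.[CH:3](C#N)=[CH2:4]>>c1(cc(Cl)c[c:9]2c1S(=O)(=O)C[C@@H:7]2[CH2:4][CH:3]C#N)C(c1ccccc1)=O`.

As drawn, the step is an addition of a carbon radical to an alkene bearing an acceptor group.

I read the structures. C7 bears one hydrogen and is bonded to C9 and to a methylene group. The five-membered ring holds C7, that methylene, the sulfur of the sulfone and two arene carbons. The arene also bears a chlorine and a benzoyl group. On the other side, C4 is the terminal methylene of the acrylonitrile and C3 bears the cyano group. One bond is drawn as new: C7-C4 forms.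

Now the forecast. The forecaster reasoned that the spin moves to C3, where the cyano group should stabilise it. It reasoned that the radical at C7 spreads into the ring through C9, and that this stabilisation is lost on addition. The forecaster concluded that the addition would be only moderately exothermic. The forecaster argued that the sulfonyl, benzoyl and chloro groups withdraw electrons from the arene. That should make the radical less nucleophilic than an ordinary benzyl radical and give the transition state little help. The forecaster judged that hindrance would be modest. The forecaster assumed that the bound partners must give up part of their binding, and that this would raise the barrier. The loss of soft modes should add a little more. The forecaster inferred its barrier from these points. The transition state should be somewhat later than for reactive alkyl radicals. The forecaster inferred a length for the forming C7-C4 bond from that.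

I turn to the energies. For these, gas-phase free energy (low modes treated after Grimme, at 298 K and 1 atm) is meant, counted from the complex of the two partners. A neural network potential named OrbMol v2 yielded coordinates and energies.

I take the balance of the step. The computation returns a reaction energy that comes to -11.4 kcal/mol between the minima at either end.

Then the climb. The step faces a 14.3 kcal/mol barrier. The blind guess of 13.5 kcal/mol for the barrier turned out 0.8 kcal/mol too low. The barrier starts from a single conformer and arrangement of the partners, and a lower one may exist.

Now the geometry, one bond at a time. I begin with the acrylonitrile carbons, which show C4-C3 at 1.33 Å at the reactant end of the path, C4-C3 measuring 1.36 Å at the saddle point and C4-C3 measuring 1.49 Å at the product end. I commit to that and move to the ring. There the computed structures have a C9-C7 distance of 1.40 Å at the path's start, C9-C7 measuring 1.44 Å at the transition state and C9-C7 measuring 1.52 Å at the path's end.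

One bond remains, the new one. The optimised structures give C7-C4 of length 1.55 Å at the end of the path and C7-C4 measuring 2.20 Å in the transition structure. The guess of 2.25 Å for C7-C4 came out 0.05 Å too long. The potential was fitted to ωB97M-V in def2-TZVPD.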